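`COC(=O)[C:7]1=[C:9](C)[CH2:3][S:2](=O)(=O)[CH2:1]1`

Look at the ring first. It has five atoms: C7, C9, C3, S2 and C1. C7 carries the methyl ester group, C9 carries a methyl group, and these two carbons share the ring's double bond. C1 sits next to C7 and C3 next to C9; both are methylene carbons bonded to S2, which carries two oxygens.

The step as drawn is `COC(=O)[C:7]1=[C:9](C)[CH2:3][S:2](=O)(=O)[CH2:1]1>>COC(=O)[C:7]([C:9](C)=[CH2:3])=[CH2:1].O=[S:2]=O`.

As drawn, from left to right, this step is a cheletropic loss of sulfur dioxide from a 3-sulfolene to a diene.

Two bonds break, C3-S2 and C1-S2, and S2 leaves with its two oxygens. C3-C9 and C7-C1 each rise to a double bond, and C9-C7 drops to a single bond.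

The saddle point and the minima on both sides were optimised at B3LYP-D3(BJ)/def2-SVP, and each other level here is a single point on those geometries. How high is the barrier at each level? What does the reaction energy come to? How far do these numbers differ from level to level?

The level is B3LYP-D3(BJ)/def2-SVP in the gas phase and the energies are given in electronic energy, unless something else is named; a barrier is counted from the reactant at its lowest located minimum.

For the level of the geometries, the calculation finds a barrier in electronic energy above the reactant at its lowest located minimum at B3LYP-D3(BJ)/def2-SVP in the gas phase that comes to 22.4 kcal/mol. The next level has the same basis set and leaves out the dispersion term. There the step has a barrier in electronic energy above the reactant at its lowest located minimum at B3LYP/def2-SVP//B3LYP-D3(BJ)/def2-SVP in the gas phase that comes to 22.4 kcal/mol. Two further levels share one name and differ in basis set. The first of this pair gives a barrier in electronic energy above the reactant at its lowest located minimum at M06-2X/6-31G(d)//B3LYP-D3(BJ)/def2-SVP in the gas phase that comes to 32.1 kcal/mol. Its partner gives a barrier in electronic energy above the reactant at its lowest located minimum at M06-2X/6-311+G(d,p)//B3LYP-D3(BJ)/def2-SVP in the gas phase that comes to 30.1 kcal/mol. Two levels remain. One of them yields a barrier in electronic energy above the reactant at its lowest located minimum at ωB97X-D/6-311+G(d,p)//B3LYP-D3(BJ)/def2-SVP in the gas phase that comes to 32.5 kcal/mol. The other yields a barrier in electronic energy above the reactant at its lowest located minimum at ωB97M-V/def2-TZVP//B3LYP-D3(BJ)/def2-SVP in the gas phase that comes to 36.1 kcal/mol.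

Now the other side of the step: the diene and sulfur dioxide as separate molecules, against the ring, in the same order of levels. The start of the list is a 12.8 kcal/mol reaction energy in electronic energy between the separate, relaxed molecules of the two sides at B3LYP-D3(BJ)/def2-SVP in the gas phase. Next comes a 6.3 kcal/mol reaction energy in electronic energy between the separate, relaxed molecules of the two sides at B3LYP/def2-SVP//B3LYP-D3(BJ)/def2-SVP in the gas phase. The pair that shares a name brings a 19.8 kcal/mol reaction energy in electronic energy between the separate, relaxed molecules of the two sides at M06-2X/6-31G(d)//B3LYP-D3(BJ)/def2-SVP in the gas phase. Its partner brings a 17.7 kcal/mol reaction energy in electronic energy between the separate, relaxed molecules of the two sides at M06-2X/6-311+G(d,p)//B3LYP-D3(BJ)/def2-SVP in the gas phase. The remaining two entries are a 17.7 kcal/mol reaction energy in electronic energy between the separate, relaxed molecules of the two sides at ωB97X-D/6-311+G(d,p)//B3LYP-D3(BJ)/def2-SVP in the gas phase and a 21.9 kcal/mol reaction energy in electronic energy between the separate, relaxed molecules of the two sides at ωB97M-V/def2-TZVP//B3LYP-D3(BJ)/def2-SVP in the gas phase.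

Back to the barrier, each level now set against the level of the geometries, beginning with the dispersion term. For this one term, at B3LYP-D3(BJ)/def2-SVP, in electronic energy, the D3(BJ) dispersion term moves the barrier, counted from the reactant at its lowest located minimum, by 0.1 kcal/mol, which counts as about the same. For the first of the pair, in electronic energy in the gas phase, the change from B3LYP-D3(BJ)/def2-SVP to M06-2X/6-31G(d)//B3LYP-D3(BJ)/def2-SVP raises the barrier, counted from the reactant at its lowest located minimum, by 9.7 kcal/mol. For its partner, in electronic energy in the gas phase, the change from B3LYP-D3(BJ)/def2-SVP to M06-2X/6-311+G(d,p)//B3LYP-D3(BJ)/def2-SVP raises the barrier, counted from the reactant at its lowest located minimum, by 7.7 kcal/mol. Turning to the remaining two levels, in electronic energy in the gas phase, the change from B3LYP-D3(BJ)/def2-SVP to ωB97X-D/6-311+G(d,p)//B3LYP-D3(BJ)/def2-SVP raises the barrier, counted from the reactant at its lowest located minimum, by 10.1 kcal/mol. Finally, in electronic energy in the gas phase, the change from B3LYP-D3(BJ)/def2-SVP to ωB97M-V/def2-TZVP//B3LYP-D3(BJ)/def2-SVP raises the barrier, counted from the reactant at its lowest located minimum, by 13.7 kcal/mol.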